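`CC(C)[C:5](=O)[O:1]/[C:4](C)=[CH:9]\[C:3](C)=[N:8]\C`

Two bonds have to change, N8-C5 and O1-C5, in this reaction: `CC(C)[C:5](=O)[O:1]/[C:4](C)=[CH:9]\[C:3](C)=[N:8]\C>>CC(C)[C:5](=O)[N:8](C)/[C:3](C)=[CH:9]\[C:4](C)=[O:1]`. As drawn, from left to right, this step is a 1,5-shift of an acyl group from oxygen to nitrogen. The reactant is an open chain of five atoms, O1, C4, C9, C3 and N8, with an acyl group on its oxygen end. O1 is an ester oxygen, singly bonded to C4 and to the carbonyl carbon C5. C5 bears an isopropyl group and its own carbonyl oxygen. C4 carries a methyl group and a double bond to C9; C9 carries one hydrogen; C3 carries a methyl group and a double bond to N8; N8, the imine nitrogen, carries a methyl group. O1-C5 breaks and N8-C5 forms. Along the chain, N8-C3 drops to a single bond, C3-C9 rises to a double bond, C9-C4 drops to a single bond and C4-O1 rises to a double bond. In the product, N8 is an amide nitrogen bearing the acyl group, its methyl group and C3, and O1 is the ketone oxygen on C4. Barriers from the reactant at its lowest located minimum, in electronic energy, in the gas phase, on geometries optimised at B3LYP-D3(BJ)/def2-SVP. -0.7 kcal/mol: by so much this step's barrier moves from M06-2X/def2-TZVP, 8.7 kcal/mol, to ωB97M-V/def2-TZVP, 8.0 kcal/mol. Eight of ten of the 146 steps of its class computed alike show a move between -1.8 kcal/mol and -0.5 kcal/mol, with a median of -0.9 kcal/mol: this step lies inside that span. In eight of ten or more of these steps the class's median, added to the barrier at M06-2X/def2-TZVP, gave the barrier at ωB97M-V/def2-TZVP to within 0.9 kcal/mol: on a next step of the class computed alike allow for that much. On this step itself the barrier at M06-2X/def2-TZVP lies 0.7 kcal/mol from the one at ωB97M-V/def2-TZVP; the median added brings it to 7.8 kcal/mol, 0.2 kcal/mol away: within the allowance. This step belongs to the 146 steps counted.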